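Which bonds are made and broken in `c1cc(ccc1Oc1ccccc1)NC(=O)c1c([c:4]cc([N+](=O)[O-])c1)OC[CH:1]=[CH2:2]>>[C@@H:1]1([c:4]2c(OC1)c(C(Nc1ccc(Oc3ccccc3)cc1)=O)cc(c2)[N+](=O)[O-])[CH2:2]`? C1-C4 forms, and no bond breaks. C2-C1 drops to a single bond. In kind, the step is a five-membered ring closure by an aryl radical onto an allyl group.

What sits on and beside the reacting atoms? C4 carries no hydrogen and is the radical centre of the benzene ring. The ring carbon next to it bears the ether oxygen, and a methylene group ties that oxygen to C1, which carries one hydrogen. C2 is a terminal methylene carbon. The nitro group and the amide group each stand two ring bonds from C4, on neither reacting atom.

What does the product look like? C4 and C1 are joined, the oxygen belongs to the new ring, and the unpaired electron sits on C2, outside that ring.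

How long is the double bond in the reactant? The computation yields C2-C1 of length 1.32 Å at the start of the path.

What does the transition state look like: how far apart are C1 and C4, and how far has C2-C1 stretched? The computed structure shows a C1-C4 separation of 2.34 Å at the saddle, with C2-C1 of length 1.34 Å in the transition structure.

And the product? Its computed geometry has C1-C4 of length 1.52 Å at the end of the path, beside a C2-C1 distance of 1.48 Å at the product end.

What is the barrier, and where does the step finish? For the energies, barriers start from the minimum on the reactant side, as gas-phase electronic energy. Structures and energies were taken from OrbMol v2 (a neural network potential). Reaching the transition state costs a barrier of 1.8 kcal/mol. For the whole step the computation returns a -36.1 kcal/mol reaction energy, between the path's two minima. The barrier belongs to one starting conformer. The potential was fitted to ωB97M-V with def2-TZVPD.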